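`C[Si-:6](C)[S@@H+:9]CCc1ccccc1F`

I start with the atoms. Si6 carries two methyl groups and a formal negative charge. It is bonded to S9. S9 carries a formal positive charge, the hydrogen H9 and a two-carbon chain. That chain ends in a benzene ring with a fluorine on the ring carbon beside the point of attachment. Written out, the step is `C[Si-:6](C)[S@@H+:9]CCc1ccccc1F>>C[SiH:6](C)[S:9]CCc1ccccc1F`. On the right both formal charges are gone, and the former H9 sits on Si6. So Si6-H9 forms and S9-H9 breaks. Si6 and S9 stay bonded on both sides of the arrow. The chain and its ring stay as they are.

As drawn, from left to right, this step is a shift of a hydrogen from sulfur to silicon in the Lewis adduct of a silylene with a single thiol molecule, the second half of the insertion into the S-H bond, computed in the gas phase.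

Now I fix the structures. The saddle point and the minima on both sides were optimised at B3LYP-D3(BJ)/def2-SVP. Every other level I take up is a single point on those structures. I have three questions. How high is the barrier at the geometry's own level? What does the reaction energy come to there? How far does each number differ at the other levels? I will go one level at a time and settle each one before moving on.

For the energies, the level is B3LYP-D3(BJ)/def2-SVP in the gas phase, the energies are given in electronic energy and a barrier is counted from the reactant at its lowest located minimum, unless something else is named. The calculation gives the shift a barrier that comes to 11.0 kcal/mol in electronic energy above the reactant at its lowest located minimum at B3LYP-D3(BJ)/def2-SVP in the gas phase. The step as a whole carries a reaction energy of -51.8 kcal/mol in electronic energy between the reactant and the product, each at its lowest located minimum at B3LYP-D3(BJ)/def2-SVP in the gas phase. I write both down. They are my reference for every shift that comes next.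

On the same structures, the shift of H9 faces a barrier that comes to 12.3 kcal/mol in electronic energy above the reactant at its lowest located minimum at B3LYP/6-31G(d)//B3LYP-D3(BJ)/def2-SVP in the gas phase. Its step carries a reaction energy of -53.9 kcal/mol in electronic energy between the reactant and the product, each at its lowest located minimum at B3LYP/6-31G(d)//B3LYP-D3(BJ)/def2-SVP in the gas phase. Set against B3LYP-D3(BJ)/def2-SVP, B3LYP/6-31G(d)//B3LYP-D3(BJ)/def2-SVP raises the barrier, counted from the reactant at its lowest located minimum, by 1.3 kcal/mol; both barriers are in electronic energy in the gas phase.

I keep the structures and move on. Here I read a barrier that comes to 13.9 kcal/mol in electronic energy above the reactant at its lowest located minimum at M06-2X/def2-TZVP//B3LYP-D3(BJ)/def2-SVP in the gas phase. Beside it stands a reaction energy of -53.8 kcal/mol in electronic energy between the reactant and the product, each at its lowest located minimum at M06-2X/def2-TZVP//B3LYP-D3(BJ)/def2-SVP in the gas phase. Set against B3LYP-D3(BJ)/def2-SVP, M06-2X/def2-TZVP//B3LYP-D3(BJ)/def2-SVP raises the barrier, counted from the reactant at its lowest located minimum, by 2.9 kcal/mol; both barriers are in electronic energy in the gas phase.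

Two more remain, and I take them as a pair by name. For the hydrogen shift the next one yields a barrier that comes to 12.6 kcal/mol in electronic energy above the reactant at its lowest located minimum at ωB97X-D/6-311+G(d,p)//B3LYP-D3(BJ)/def2-SVP in the gas phase. The step then has a reaction energy of -55.3 kcal/mol in electronic energy between the reactant and the product, each at its lowest located minimum at ωB97X-D/6-311+G(d,p)//B3LYP-D3(BJ)/def2-SVP in the gas phase. Set against B3LYP-D3(BJ)/def2-SVP, ωB97X-D/6-311+G(d,p)//B3LYP-D3(BJ)/def2-SVP raises the barrier, counted from the reactant at its lowest located minimum, by 1.6 kcal/mol; both barriers are in electronic energy in the gas phase.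

The last one brings a barrier that comes to 14.7 kcal/mol in electronic energy above the reactant at its lowest located minimum at ωB97M-V/def2-TZVP//B3LYP-D3(BJ)/def2-SVP in the gas phase. With it goes a reaction energy of -54.2 kcal/mol in electronic energy between the reactant and the product, each at its lowest located minimum at ωB97M-V/def2-TZVP//B3LYP-D3(BJ)/def2-SVP in the gas phase. Set against B3LYP-D3(BJ)/def2-SVP, ωB97M-V/def2-TZVP//B3LYP-D3(BJ)/def2-SVP raises the barrier, counted from the reactant at its lowest located minimum, by 3.7 kcal/mol; both barriers are in electronic energy in the gas phase.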